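Which number is meant when someone quotes the barrier of this step?

Let's start with the structures as drawn: `C[C:5]([C-:4](C#N)[N+:6](c1cccc(F)c1)=[CH2:1])=[O:9]>>C[C:5]1=[C:4](C#N)[N:6](c2cccc(F)c2)[CH2:1][O:9]1`. On the left, C4 bears the formal negative charge and carries the cyano group. N6 bears the formal positive charge and a fluorophenyl ring, and it is doubly bonded to the methylene end, C1. C5 sits next to C4 and carries a methyl group and the doubly bonded oxygen O9.

As drawn, from left to right, this step is a ring closure of an acyl azomethine ylide to a 4-oxazoline.

The new bond is C1-O9, which forms. In the same step C4-C5 rises to a double bond, while N6-C1 and C5-O9 each drop to a single bond. The product holds a five-membered ring.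

So how high is the saddle point of this closure? How does that height move from one kind of energy to the next? And from where is it counted?

We need a common convention for the whole answer: unless something else is named, an energy here is an electronic energy at ωB97M-V/def2-TZVP on geometries from B3LYP-D3(BJ)/def2-SVP in the gas phase and a barrier is counted from the reactant at its lowest located minimum. On that footing, the closure faces a 4.6 kcal/mol barrier in electronic energy above the reactant at its lowest located minimum at ωB97M-V/def2-TZVP//B3LYP-D3(BJ)/def2-SVP in the gas phase.

Now take the kinds of energy in turn. With the zero-point term, the step has a 4.9 kcal/mol barrier in electronic energy with zero-point energy above the reactant at its lowest located minimum at ωB97M-V/def2-TZVP//B3LYP-D3(BJ)/def2-SVP in the gas phase. Going from electronic energy to electronic energy with zero-point energy at B3LYP-D3(BJ)/def2-SVP in the gas phase moves the barrier, counted from the reactant at its lowest located minimum, by 0.3 kcal/mol: the two values count as about the same.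

Enthalpy comes next, and here the step has a 4.3 kcal/mol barrier in enthalpy above the reactant at its lowest located minimum at ωB97M-V/def2-TZVP//B3LYP-D3(BJ)/def2-SVP in the gas phase. Going from electronic energy to enthalpy at B3LYP-D3(BJ)/def2-SVP in the gas phase moves the barrier, counted from the reactant at its lowest located minimum, by 0.3 kcal/mol: the two values count as about the same.

The free energy of activation is the free-energy difference between the saddle point and the starting minimum, the quantity that enters the rate constant of transition-state theory.

With every mode treated as harmonic, the closure has a 6.7 kcal/mol barrier in free energy (harmonic, 1 atm) above the reactant at its lowest located minimum at ωB97M-V/def2-TZVP//B3LYP-D3(BJ)/def2-SVP in the gas phase. Going from electronic energy to free energy (harmonic, 1 atm) at B3LYP-D3(BJ)/def2-SVP in the gas phase raises the barrier, counted from the reactant at its lowest located minimum, by 2.1 kcal/mol.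

The treatment of the low modes is the next choice, and it gives a 5.9 kcal/mol barrier in free energy (low modes after Grimme, 1 atm) above the reactant at its lowest located minimum at ωB97M-V/def2-TZVP//B3LYP-D3(BJ)/def2-SVP in the gas phase. Going from electronic energy to free energy (low modes after Grimme, 1 atm) at B3LYP-D3(BJ)/def2-SVP in the gas phase raises the barrier, counted from the reactant at its lowest located minimum, by 1.3 kcal/mol.

The standard state comes after that. With the harmonic treatment, the closure has a 6.7 kcal/mol barrier in free energy (harmonic, 1 M) above the reactant at its lowest located minimum at ωB97M-V/def2-TZVP//B3LYP-D3(BJ)/def2-SVP in the gas phase. With the Grimme treatment, it has a 5.9 kcal/mol barrier in free energy (low modes after Grimme, 1 M) above the reactant at its lowest located minimum at ωB97M-V/def2-TZVP//B3LYP-D3(BJ)/def2-SVP in the gas phase.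

Now for the starting point of the count. A single molecule reacts here. The end of the path itself serves as a starting point too, and from there the step has a 4.6 kcal/mol barrier in electronic energy above the minimum at the reactant end of the path at ωB97M-V/def2-TZVP//B3LYP-D3(BJ)/def2-SVP in the gas phase.

Where does the step lead?

The closure has a reaction energy that comes to -9.4 kcal/mol in electronic energy between the minima at the two ends of the path at B3LYP-D3(BJ)/def2-SVP in the gas phase.

The step has a reaction energy that comes to -13.1 kcal/mol in electronic energy between the minima at the two ends of the path at ωB97M-V/def2-TZVP//B3LYP-D3(BJ)/def2-SVP in the gas phase.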